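`N#CC[C:4]#[N+:7][N-:2][CH:8]=[CH2:5]`

On the drawing, C4 carries a cyanomethyl group and N2 carries a vinyl group: `N#CC[C:4]#[N+:7][N-:2][CH:8]=[CH2:5]>>N#CC[C:4]1=[N:7][N:2]=[CH:8][CH2:5]1`. As drawn, from left to right, this step is a 1,5-electrocyclisation of an N-vinyl nitrile imine.

The reactant is an open chain with a charged core. C4 is triple-bonded to N7, N7 bears the formal plus charge, and its neighbour N2 bears the formal minus charge. C4 has no hydrogen, and its one substituent is a methylene carbon with a cyano group on it. That cyano group lies outside the reacting atoms, and its bonds stay as drawn on both sides. N2 has two neighbours, N7 and C8. C8 bears one hydrogen and is double-bonded to C5, the open methylene end of the chain with two hydrogens. The reacting atoms therefore run in the order C4, N7, N2, C8, C5, with C4 and C5 at the two ends.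

Reactant and product hold the same atoms, and one bond forms while none breaks. C4-C5 forms, joining the two ends of the chain and closing the ring. C4-N7 drops from a triple to a double bond. C8-C5 drops to a single bond. N2-C8 rises to a double bond. Every hydrogen stays on the carbon that bears it in the reactant.

In the product the formal charges on N7 and N2 are gone. New is a five-membered ring of C4, N7, N2, C8 and C5, in which C5 is a ring methylene between C4 and C8, and C4 bears the cyanomethyl group outside the ring.

Both barriers count from the reactant at its lowest located minimum, at B3LYP-D3(BJ)/def2-SVP in the gas phase, with geometries and harmonic frequencies of that level; in this class one molecule passes through the saddle point. Zero-point energy is what a molecule's vibrations keep at absolute zero; a barrier takes in its change from starting point to saddle point. This reaction's barrier: 17.8 kcal/mol in electronic energy, 17.2 kcal/mol with zero-point energy; the correction is -0.6 kcal/mol. In the 99 reactions counted for this class the median correction is -0.7 kcal/mol, four in five from -0.8 kcal/mol to -0.5 kcal/mol. Taking 0.7 kcal/mol off the electronic barrier of each of these reactions gave the one with zero-point energy to within 0.2 kcal/mol in at least four cases in five: the margin to keep. For this reaction the median correction gives 17.1 kcal/mol, the computed barrier 17.2 kcal/mol: a gap of 0.1 kcal/mol, inside the margin.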